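Exam question: for the step `C[Se@@:9]([CH2:7][C:6](c1ccncc1)=[CH2:4])=[O:2]>>C[Se:9][O:2][CH2:4][C:6](c1ccncc1)=[CH2:7]`, which bonds change between which atoms, and what does its barrier tell about a next step of its class?

C7 is a methylene group that stands between Se9 and C6. Se9 bears three different groups as drawn, a methyl group, the oxygen O2 and C7, and the reactant is drawn with a defined configuration at this atom. C6 bears a pyridine ring, bound through the ring carbon opposite the nitrogen, and is drawn doubly bonded to C4, a terminal methylene group. The reactant is thus an allylic selenoxide, with selenium on one end of the three-carbon unit and C4 at the other end.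

The step drawn here, read from left to right, is a [2,3]-sigmatropic rearrangement of an allylic sulfoxide or selenoxide (the Mislow-Evans type).

Five atoms react: O2, Se9, C7, C6 and C4. The new bond is C4-O2, which joins the oxygen to the terminal methylene carbon. C7-Se9 breaks. C6-C7 rises to a double bond, and C4-C6 drops to a single bond. Se9-O2, drawn double in the reactant, drops to a single bond. At the saddle point the reacting atoms form a ring of five atoms. The methyl group stays on Se9 and the pyridine ring stays on C6. What is new in the product is a chain of selenium, oxygen and carbon: Se9 now bears only the methyl group and O2, O2 bears C4, and the terminal methylene group is C7.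

Gas phase, electronic energies, barriers from the reactant at its lowest located minimum; the geometries come from B3LYP-D3(BJ)/def2-SVP. +2.0 kcal/mol: by so much this step's barrier moves from B3LYP-D3(BJ)/def2-SVP, 10.0 kcal/mol, to B3LYP-D3(BJ)/def2-TZVP, 12.0 kcal/mol. The class's own record, 63 steps computed alike: a median move of +5.6 kcal/mol, eight of ten from +2.4 kcal/mol to +6.9 kcal/mol: this step lies under the lower end of that span. A next step of this class computed alike: its barrier at B3LYP-D3(BJ)/def2-SVP plus the class's median, give or take 3.2 kcal/mol, is what to expect at B3LYP-D3(BJ)/def2-TZVP: it held in eight of ten or more of these steps. On this step itself 10.0 kcal/mol with the median added gives 15.6 kcal/mol, 3.6 kcal/mol from the 12.0 kcal/mol at B3LYP-D3(BJ)/def2-TZVP: outside that allowance; without the median added the miss is 2.0 kcal/mol; this step is itself among the 63 steps counted.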